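`O=C[O:2][CH2:6][CH3:4]`

Which bonds change when ethyl formate gives methane, and what barrier belongs to that step?

Let us begin with the groups around the reacting atoms, as drawn. C6 is a methylene carbon: it carries two hydrogens, one of them named H6, and it is bonded to O2 and to the methyl carbon C4. O2 is the ester oxygen, and its other neighbour is the formyl carbon, which bears one hydrogen and a carbonyl oxygen. C4 carries three hydrogens, and C6 is its one carbon neighbour. The reactant is ethyl formate, `CCOC=O`, and the right-hand side holds two molecules, `[CH-]=[O+]C=O` and methane, `C`. With the reacting atoms labelled, the step reads `O=C[O:2][CH2:6][CH3:4]>>O=C[O+:2]=[CH-:6].[CH4:4]`. Steps of two public data sets, computed anew, with the same pattern of forming, breaking and order-changing bonds between the same elements make up its class.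

Now take the named atoms in turn. Two bonds break and one forms. The C6-H6 bond breaks, and the C4-C6 bond breaks too, which parts the methyl carbon from the rest of the ester. The C4-H6 bond forms, so the hydrogen that C6 gives up becomes the fourth hydrogen on C4, and that carbon leaves as methane. The C6-O2 bond rises to a double bond. In the other product, C6 keeps one hydrogen and bears a formal negative charge, and O2 bears a formal positive charge. The formyl group keeps its bonds as drawn. At the saddle point, C4, C6 and H6 form a ring of three atoms, and the fourth named atom, O2, lies outside that ring, with the C6-O2 bond.

Both barriers are electronic energies in the gas phase, counted from the minimum at the reactant end of the path, on geometries from B3LYP-D3(BJ)/def2-SVP. At B3LYP/def2-SVP this step's barrier is 93.7 kcal/mol, at B3LYP-D3(BJ)/def2-SVP 93.6 kcal/mol: a move by -0.1 kcal/mol. Eight of ten of the 223 steps of its class computed alike show a move between -0.6 kcal/mol and +0.2 kcal/mol, with a median of -0.3 kcal/mol: this step lies inside that span. The class's median move, -0.3 kcal/mol, is small: what counts on a next step of this class computed alike is the allowance: the barrier at B3LYP/def2-SVP with the median added came within 0.5 kcal/mol of the barrier at B3LYP-D3(BJ)/def2-SVP in eight of ten or more of these steps. For this step too the sum came within the allowance: 93.4 kcal/mol, 0.2 kcal/mol from its barrier at B3LYP-D3(BJ)/def2-SVP; with nothing added the two barriers lie 0.1 kcal/mol apart; this step is itself among the 223 steps counted.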